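`C/[C:3](O)=[N:5]/[C:8](O)=[CH2:7]`

Four atoms, C3, N5, C8 and C7, form the ring in which every bond of this step changes at the saddle point. The starting compound `C/[C:3](O)=[N:5]/[C:8](O)=[CH2:7]` is an open chain. C3 carries a methyl group and a hydroxyl group and is drawn with a double bond to N5. N5 is drawn with a single bond to C8. C8 carries the second hydroxyl group and is drawn with a double bond to the terminal methylene carbon C7. The chain ends, C3 and C7, are unbonded in this structure. In the product `C[C:3]1(O)[N:5]=[C:8](O)[CH2:7]1` the new bond C3-C7 forms, so the chain has become a four-membered heterocycle. C3-N5 drops to a single bond. C8-C7 drops to a single bond. C8-N5 rises to a double bond. The methyl group and both hydroxyl groups stay on their carbons, and no atom leaves the molecule.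

The saddle point and the minima on both sides of it were optimised at B3LYP-D3(BJ)/def2-SVP; every other level is a single point on those geometries. Two questions are open. How high is the climb to this closure, and where does the closed compound stand against the open chain? How much does each number move when the level changes? As a convention, what follows is electronic energy at B3LYP-D3(BJ)/def2-SVP in the gas phase wherever nothing else is named, with each barrier counted from the minimum at the reactant end of the path. For the climb the calculation gives a barrier of 46.2 kcal/mol in electronic energy above the minimum at the reactant end of the path at B3LYP-D3(BJ)/def2-SVP in the gas phase. For the closed compound against the open chain it gives a reaction energy of 12.9 kcal/mol in electronic energy between the minima at the two ends of the path at B3LYP-D3(BJ)/def2-SVP in the gas phase.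

The next functional comes with a triple-zeta basis set. Here the calculation gives a barrier of 47.0 kcal/mol in electronic energy above the minimum at the reactant end of the path at M06-2X/def2-TZVP//B3LYP-D3(BJ)/def2-SVP in the gas phase. As for the shift, going from B3LYP-D3(BJ)/def2-SVP to M06-2X/def2-TZVP//B3LYP-D3(BJ)/def2-SVP, in electronic energy in the gas phase, moves the barrier, counted from the minimum at the reactant end of the path, by 0.8 kcal/mol, which counts as about the same. The closure then comes out with a reaction energy of 8.7 kcal/mol in electronic energy between the minima at the two ends of the path at M06-2X/def2-TZVP//B3LYP-D3(BJ)/def2-SVP in the gas phase.

The remaining functional uses that same basis set. The calculation gives a barrier of 45.4 kcal/mol in electronic energy above the minimum at the reactant end of the path at ωB97M-V/def2-TZVP//B3LYP-D3(BJ)/def2-SVP in the gas phase. The closure comes out with a reaction energy of 7.3 kcal/mol in electronic energy between the minima at the two ends of the path at ωB97M-V/def2-TZVP//B3LYP-D3(BJ)/def2-SVP in the gas phase. As for the barrier's shift, going from B3LYP-D3(BJ)/def2-SVP to ωB97M-V/def2-TZVP//B3LYP-D3(BJ)/def2-SVP, in electronic energy in the gas phase, moves the barrier, counted from the minimum at the reactant end of the path, by 0.8 kcal/mol, which counts as about the same.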